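We start with what hangs on the reacting atoms in `C[CH2:6][OH:7].C[C@@H](c1ccc(F)cc1)[CH:3]=[O:4]>>C[CH:6]=[O:7].C[C@@H](c1ccc(F)cc1)[CH2:3][OH:4]`. C6 carries a methyl group, the hydroxyl oxygen O7 and H6, and H7 sits on O7. C3 is the aldehyde carbon, with O4 double-bonded to it. Next to C3 stands a stereocentre that bears a methyl group and a fluorophenyl ring.

As drawn, from left to right, this step is an uncatalysed transfer of two hydrogens from an alcohol to a carbonyl group.

Comparing the two sides of the arrow, H6-C6 breaks and H6-C3 forms, while O7-H7 breaks and H7-O4 forms. C6-O7 rises to a double bond and C3-O4 drops to a single bond.

So what would one expect from these structures alone? The forecaster reasoned that the step would be close to thermoneutral and that the strong H6-C6 bond would have to break with little polar assistance. It expected the barrier to lie in the range of pericyclic-like double hydrogen transfers without catalysis. The forecaster thought the proton shift between the two oxygens would be cheap, and it reasoned that the light proton would move readily. It expected O7-H7 breaking to lead and H6-C3 formation to lag. The near-thermoneutral balance should place the transition state near the middle of the path. The two hydrogen motions should be separated enough in time for the path to run in two stages through its single transition state.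

Now we walk along the path. Unless something else is named, an energy here is an electronic energy at B3LYP-D3(BJ)/def2-SVP in the gas phase and a barrier is counted from the complex of the two partners. Bond orders are Wiberg bond orders in the IAO basis.

Where on the path does the transition state lie? 52% of the stretch of the path in which the bonds change lies before the transition state. Regarding its character, the blind forecast that the transition state would be central holds: the four forming and breaking bonds have made 49% of their change in bond order at the transition state, on average: by that measure (under 40% early, over 60% late) it is central; where it lies on the way, in per cent of the stretch, is another measure.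

Let us put our eyes on H6 and H7: the point at 50% of the stretch of the path in which the bonds change has an electronic energy at B3LYP-D3(BJ)/def2-SVP in the gas phase of 27.4 kcal/mol above the complex of the two partners, with 1.36 Å for H6-C3 (bond order 0.44), 1.26 Å for H7-O4 (0.36), 1.33 Å for H6-C6 (0.49), 1.13 Å for O7-H7 (0.51).

How high is the climb? The calculation gives a barrier of 33.4 kcal/mol above the complex of the two partners, in electronic energy at ωB97M-V/def2-TZVP//B3LYP-D3(BJ)/def2-SVP in the gas phase, beside a barrier of 27.6 kcal/mol above the complex of the two partners, in electronic energy at B3LYP-D3(BJ)/def2-SVP in the gas phase. The blind forecast of 40.0 kcal/mol for the barrier in electronic energy above the complex of the two partners at B3LYP-D3(BJ)/def2-SVP in the gas phase came out 12.4 kcal/mol too high.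

Do the two bonds that leave the ethanol partner change one after the other? Along the path H6-C6 and O7-H7 change together. The blind forecast that O7-H7 would change before H6-C3 along the path stays open: the calculation does not settle it. As for the shape of the path, the forecast that the path would run in two stages does not hold: the path has a single stage.

Then we look at H6-C3 and H7-O4 once more: the point at 94% of the stretch of the path in which the bonds change has an electronic energy at B3LYP-D3(BJ)/def2-SVP in the gas phase of 9.3 kcal/mol above the complex of the two partners, with 1.11 Å for H6-C3 (bond order 0.88), 0.98 Å for H7-O4 (0.75), 1.84 Å for H6-C6 (0.06), 1.58 Å for O7-H7 (0.12).

From the point at 94% of that stretch the energy has 13.1 kcal/mol yet to fall to the minimum at the product end of the path. For the whole path we have a -3.8 kcal/mol reaction energy between the minima at the two ends of the path, in electronic energy at B3LYP-D3(BJ)/def2-SVP in the gas phase.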